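The forecaster thought at once of a cyano group shifting between two nitrogens while a small ring closes. The reaction is `C/[N:8]=[C:4](\C)N[NH:9][C:7]#N>>C[N:8]([C:7]#N)[C:4]1(C)N[NH:9]1`. In the reactant `C/[N:8]=[C:4](\C)N[NH:9][C:7]#N` the cyano carbon C7 is bonded to N9, and N8 is doubly bonded to C4. In the product `C[N:8]([C:7]#N)[C:4]1(C)N[NH:9]1` C7 is bonded to N8, and C4 sits in a three-membered ring with N9 and the unlabelled nitrogen. Between the two drawings N9-C4 forms, N8-C7 forms and N9-C7 breaks, while C4-N8 drops to a single bond. The four reacting atoms C4, N8, C7 and N9 make up a ring of four atoms at the transition state.

The forecaster reasoned that the reactant would give up the conjugation of its amidine and cyanamide units, but was partly mistaken: the product is still a cyanamide, so only the amidine conjugation is lost overall. It reasoned that the product would carry a costly three-membered ring holding a nitrogen-nitrogen bond. The product should therefore lie above the reactant, and the forecaster inferred that the transition state would be late. The forecaster pictured the cyano carbon bridging the two nitrogens in an awkward three-centre arrangement, so that both partial bonds should be stretched. It expected the forming bond to N8 to be the longer of the two. The forecaster argued that lost conjugation, the small ring and the need to align three bond changes would make the barrier high.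

The geometry comes before the energies. At the saddle point the calculation gives lengths of 1.76 Å for N9-C4 and 1.49 Å for N8-C7 and 1.72 Å for N9-C7 at the transition state. On the two bonds to the cyano carbon: N9-C7 at the transition state, 1.72 Å, is longer than N8-C7, 1.49 Å. The guess that the forming bond to N8 would be the longer does not hold. For what lies behind these distances a convention is needed: the bond orders are of Wiberg's kind, in the IAO basis and the charges are IAO charges, at B3LYP-D3(BJ)/def2-SVP on the data set's geometries. The calculation then gives N9-C4 with a bond order of 0.52 at the transition state, N8-C7 with a bond order of 0.85 and N9-C7 with a bond order of 0.57. The imine bond appears as C4-N8 with a bond order of 1.23. As shares of the change between reactant and product: N9-C4 has made 52% of its change in bond order, N8-C7 has made 72% of its change in bond order, and N9-C7 has made 53% of its change in bond order. At the transition state, N8-C7 is further along than N9-C4. Over the whole set, on average the three forming and breaking bonds stand at 59% of their change in bond order at the transition state, and the calculation gives a synchronicity of 0.89 at the transition state. The charges on the migrating carbon and its two nitrogens are C7 with a charge of 0.17 e at the transition state, N8 with a charge of -0.21 e and N9 with a charge of -0.31 e.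

What remains is the height of the saddle point, and for this the convention is as follows: the level is B3LYP-D3/TZVP in the gas phase and the energies are given in electronic energy, unless something else is named; a barrier is counted from the reactant as the data set optimised it on its own. The energies are the RGD1 data set's own, at B3LYP-D3/TZVP; the set assigned the saddle point to this reaction with a trained classifier and reports no path followed from it at a DFT level; bond orders and charges are ours, at B3LYP-D3(BJ)/def2-SVP on the data set's geometries. The calculation gives a 74.5 kcal/mol barrier in electronic energy at B3LYP-D3/TZVP in the gas phase (above the reactant as the data set optimised it on its own). For the two sides it gives a reaction energy in electronic energy at B3LYP-D3/TZVP in the gas phase (between the molecules of the two sides, each as the data set optimised it on its own) that comes to 19.5 kcal/mol. For the way back it gives a reverse barrier in electronic energy at B3LYP-D3/TZVP in the gas phase (above the product as the data set optimised it on its own) that comes to 55.0 kcal/mol.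

The verdicts can now be taken item by item. On the breaking bond: the blind forecast of 1.85 Å for N9-C7 at the transition state was 0.13 Å too long, which counts as a hit. On the new bond to the cyano carbon: the forecast of 1.95 Å for N8-C7 was 0.46 Å too long. On the position of the saddle point: the blind forecast that the transition state would be late does not hold: this is a central transition state. On the barrier: the blind forecast of 58.0 kcal/mol for the barrier in electronic energy at B3LYP-D3/TZVP in the gas phase (above the reactant as the data set optimised it on its own) was 16.5 kcal/mol too low.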